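`COC[N+:4]([B-:2](Cl)(Cl)[CH2:6][CH:3]=[CH2:1])=[CH2:7]`

Six atoms make up the ring in which the bonds change: C1, C3, C6, B2, N4 and C7. The step as drawn is `COC[N+:4]([B-:2](Cl)(Cl)[CH2:6][CH:3]=[CH2:1])=[CH2:7]>>COC[N:4]([B:2](Cl)Cl)[CH2:7][CH2:1][CH:3]=[CH2:6]`. The step drawn here, read from left to right, is a transfer of the allyl group from boron to the imine carbon within the adduct of an allylborane with an imine, over a ring of six, giving an aminoborane.

The left side is a single molecule, the adduct, with a formal negative charge on B2 and a formal positive charge on N4. The boron carries two chlorines and the allyl group, which is tied on through C6 and ends in the methylene carbon C1. A double bond joins C1 to C3. The nitrogen carries a methoxymethyl group, and its double bond runs to C7, the methylene carbon of the imine. The right side is also a single molecule, the aminoborane, with no formal charge on B2 or N4. Its nitrogen bears the dichloroboryl group, the methoxymethyl group and a four-carbon chain that runs through C7, C1 and C3 and ends at C6 as a terminal alkene. The new bond on the product side is C1-C7, a carbon-carbon bond between the end of the allyl group and the imine carbon. The bond that is gone is C6-B2, the link between the allyl group and boron. C3-C6 rises to a double bond. C1-C3 drops to a single bond. N4-C7 drops to a single bond as well.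

Both reaction energies are taken between the reactant and the product, each at its lowest located minimum, the reactant side's energy being taken off the product side's; the level is B3LYP-D3(BJ)/def2-SVP in the gas phase, for geometries and harmonic frequencies too; the class is one in which one molecule becomes another. A correction of +1.6 kcal/mol leads from this step's reaction energy of -23.5 kcal/mol in electronic energy to -21.9 kcal/mol with zero-point energy. Zero-point energy is what vibrations hold even at absolute zero, and the correction is its change from the reactant side to the product side; no molecule is gained or lost here, so the correction reflects stiffer or softer vibrations, not more or fewer of them. Whatever the class, over 17,607 computed steps in which one molecule becomes another, the largest with 26 non-hydrogen atoms, the median of the corrections is 0.0 kcal/mol and four in five fall between -0.9 kcal/mol and +1.9 kcal/mol; so the rule by the count of molecules reads, for a step of no known class: its electronic reaction energy unchanged, with 1.9 kcal/mol as the margin. Narrowed to this class (192 counted steps) the median correction is +1.8 kcal/mol and four in five fall between +1.5 kcal/mol and +2.1 kcal/mol; this step's own correction lies inside that range. The reaction energy with zero-point energy of a further step of this class is estimated as its electronic reaction energy plus 1.8 kcal/mol, the margin being 0.3 kcal/mol, that range's farthest reach from its median, which covers at least four in five of the counted steps; a margin here is on the correction alone, not on the reaction energy's own accuracy. This step by the count of molecules: -23.5 kcal/mol unchanged, against -21.9 kcal/mol from the calculation, a gap of 1.6 kcal/mol, inside the count's margin of 1.9 kcal/mol. By the class's rule the estimate is -23.5 kcal/mol plus 1.8 kcal/mol, or -21.7 kcal/mol: a gap of 0.2 kcal/mol to the computed -21.9 kcal/mol, inside that rule's margin of 0.3 kcal/mol; on this step the class's rule is the closer of the two.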